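What do I have? `C/N=[CH:4]\[C:6](=[O:1])[NH:9]O>>[O+:1]#[C-:6].C/N=[CH:4]\[NH:9]O` is the first reaction, and `C/C(O)=C(/O)[C:5](N)([OH:12])[CH3:11]>>C/C(O)=C(/O)[C:5](N)=[O:12].[CH4:11]` is the second. Two drawings, two sets of labels. I keep the labels apart and read each drawing on its own.

I start with the first reaction. The reactant is `C/N=[CH:4]\[C:6](=[O:1])[NH:9]O`. A methyl group sits on a nitrogen, and that nitrogen is double-bonded to C4. C4 carries one hydrogen and is joined to the carbonyl carbon C6. C6 holds O1 by a double bond and is joined to N9. N9 carries a hydrogen and a hydroxy group. That is the whole chain, and I walk along it once more from the methyl end to be sure of the links.

Now the product side. `[O+:1]#[C-:6]` is carbon monoxide, built from C6 and O1. `C/N=[CH:4]\[NH:9]O` keeps the methyl group, the carbon-nitrogen double bond and the hydroxy group on N9. What is missing from the chain? The carbonyl unit, lifted out of its middle.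

So I list the changes. C6-C4 breaks. N9-C6 breaks. N9-C4 forms, and it joins the two ends that C6 held apart. C6 starts with three neighbours and ends with O1 alone. C6-O1 is drawn double in the reactant and triple in carbon monoxide. At the transition state C4, C6 and N9 form a ring of three atoms, and C6-O1 lies outside it. What is new at the end is a direct link from C4 to N9, and a small piece that has left the chain. Every bond on my list joins two heavy atoms.

Each barrier is counted from the minimum at the reactant end of the path; all stand at ωB97M-V/def2-TZVP on geometries from B3LYP-D3(BJ)/def2-SVP in the gas phase.

Zero-point and thermal terms come from a frequency calculation at B3LYP-D3(BJ)/def2-SVP, at 298.15 K.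

The barrier of the first reaction, kind by kind, in kcal/mol: 75.1 (electronic energy), 72.9 (with zero-point energy), 72.5 (enthalpy), 75.5 (free energy, harmonic, 1 atm), 74.1 (free energy, low modes after Grimme, 1 M).

The second reaction starts from `C/C(O)=C(/O)[C:5](N)([OH:12])[CH3:11]`. At its centre stands C5, a carbon with four different neighbours: an amino group, the oxygen O12, the methyl carbon C11 and a carbon of a double bond. O12 carries H12. Each carbon of the double bond bears a hydroxy group. The carbon of the double bond that is not joined to C5 also bears a methyl group.

On the product side, `C/C(O)=C(/O)[C:5](N)=[O:12]` keeps the double bond, both hydroxy groups and the amino group on C5. `[CH4:11]` is methane, which is C11 with the former H12 now on it.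

Again I list the changes. O12-H12 breaks. C5-C11 breaks. C11-H12 forms. C5-O12 rises to a double bond. C5 ends as a carbonyl carbon bearing the amino group. H12 leaves O12 and ends on C11 in the same step. At the transition state C5, O12, H12 and C11 form a ring of four atoms.

From electronic energy to free energy, the second reaction's barrier in kcal/mol reads 70.4 (electronic energy), 64.2 (zero-point energy added), 64.8 (enthalpy), 63.3 (free energy, harmonic, 1 atm), 63.4 (free energy, low modes after Grimme, 1 M).

Moving the standard state from 1 atm to 1 M leaves both free-energy barriers as they are: in each reaction one species goes in and one saddle point comes out.

Apart from the standard state, the last step moves the first reaction's barrier by -1.4 and the second's by +0.1 kcal/mol: the low modes' treatment after Grimme.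

Now I lay the two drawings next to each other. In each drawing a carbon keeps its oxygen and gives up a carbon neighbour. In each drawing the bond between that carbon and its oxygen is drawn with one bond extra at the end. From there the two part ways. In the first reaction the carbon leaves with its oxygen, and the piece that departs is carbon monoxide. In the second reaction the carbon stays in the large fragment, and the piece that departs is methane. The new bond of the first reaction joins carbon to nitrogen, and the new bond of the second reaction joins carbon to hydrogen. At the transition state the first reaction has a ring of three atoms, the second a ring of four.

Going through the atoms at the ends of both lists of changing bonds, I find that one or more of the bonds that form or break in the second reaction end at a hydrogen atom, in the first reaction none does; both start from one molecule and end as more than one; the two are paired because their electronic barriers lie within 5.0 kcal/mol, their heavy atoms within three, they share no molecule and are not of one class.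

In electronic energy the first reaction's barrier is the higher by 4.7 kcal/mol, in free energy (low modes after Grimme, 1 M) by 10.7 kcal/mol: the gap has grown by 6.0 kcal/mol.

Zero-point energy changes the first reaction's barrier less the second's by +4.0, the step to enthalpy by -1.0, the step to free energy by +4.5 and the last step by -1.5 kcal/mol; a plus raises the first reaction's barrier against the second's.

The largest of the four parts is that of the step to free energy; in 19 of every 100 pairs of this kind (a hydrogen at the changing bonds in one reaction alone; both from one molecule to more than one) chosen as this one is, computed alike, in which one step leads at all, the same step leads; the parts of the step to free energy and of the last step have opposite signs.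

Going from enthalpy to free energy (harmonic, 1 atm) moves the first reaction's barrier by +3.0 and the second reaction's by -1.5 kcal/mol: the first reaction's step is the higher by 4.5 kcal/mol.

Of the first reaction's step of +3.0 kcal/mol from enthalpy to free energy (harmonic, 1 atm), translation gives 0.0, rotation 0.0, the vibrations +3.0 kcal/mol.

Of the second reaction's step of -1.5 kcal/mol from enthalpy to free energy (harmonic, 1 atm), translation gives 0.0, rotation 0.0, the vibrations -1.5 kcal/mol.

The gap between the two steps comes from the vibrations: 4.5 kcal/mol; in the motion of whole molecules (translation and rotation) the two steps differ by no more than 0.5 kcal/mol; in 99 of 100 pairs of this kind in which this step leads the larger of the two differences comes from the vibrations.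

As in 82 of 100 pairs of this kind, the reaction with a hydrogen among the atoms whose bonds form or break has the lower zero-point step; this share is counted over all pairs of the kind, and asks only which zero-point step is the lower.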